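A: First look, the drawing alone: `CN1[CH2:3][CH:8]=[C:7](Cc2ccccc2)[CH2:1]1>>Cn1[cH:3][cH:8][c:7](Cc2ccccc2)[cH:1]1.[H][H]`. The forecaster pictured H1 on C1 and H3 on C3 leaving together across the ring.

B: What kind of step is that?

A: As drawn, from left to right, this step is a loss of dihydrogen from a five-membered ring (a 1,4-elimination across the ring).

B: What else can be read off the drawing?

A: C1 and C3 both flank the ring nitrogen, and C7 carries the benzyl group. The ring double bond of the reactant lies between C7 and C8. C1-H1 and H3-C3 break, H3-H1 forms, and the product ring is a pyrrole.

B: How did the forecaster get from there to a barrier?

A: The forecaster reasoned that both carbon-hydrogen bonds must stretch and the two hydrogens must approach each other before the new ring gives anything back. It expected that cost to dominate the barrier. It expected the nitrogen lone pair and the benzyl group to give only a mild lowering, on the mistaken premise that neither was attached to a breaking bond; in fact the nitrogen is bonded directly to C1 and C3, the carbons of both breaking bonds.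

B: And the lengths?

A: Each carbon-hydrogen bond should be clearly stretched at the top of the climb. It expected C1-H1 to stretch somewhat beyond H3-C3, since the substituted C7 should ease the charge shift at C1.

B: What look did it give that point?

A: The forecaster concluded that the transition state would be central. It reasoned that bond breaking would be well along and the pyrrole ring not yet formed.

B: What does the calculation give?

A: What follows is electronic energy at ωB97M-V/def2-TZVP on geometries from B3LYP-D3(BJ)/def2-SVP in the gas phase wherever nothing else is named, with each barrier counted from the reactant at its lowest located minimum. It gives a 48.5 kcal/mol barrier in electronic energy above the reactant at its lowest located minimum at ωB97M-V/def2-TZVP//B3LYP-D3(BJ)/def2-SVP in the gas phase. The blind forecast of 45.0 kcal/mol for the barrier in electronic energy above the reactant at its lowest located minimum at ωB97M-V/def2-TZVP//B3LYP-D3(BJ)/def2-SVP in the gas phase was 3.5 kcal/mol too low.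

B: And across the whole step?

A: The two sides stand apart by a 7.4 kcal/mol reaction energy in electronic energy between the separate, relaxed molecules of the two sides at ωB97M-V/def2-TZVP//B3LYP-D3(BJ)/def2-SVP in the gas phase.

B: Now H3-C3.

A: The optimised structures have H3-C3 at 1.12 Å at the reactant end of the path and then H3-C3 at 1.51 Å at the transition state. The forecast of 1.44 Å for H3-C3 was 0.07 Å too short, which counts as a hit.

B: C1-H1?

A: The computed path has C1-H1 at 1.12 Å at the reactant end of the path and then C1-H1 at 1.49 Å at the transition state. The forecast of 1.47 Å for C1-H1 was 0.02 Å too short, which counts as a hit.

B: And the new bond between the hydrogens?

A: The calculation has H3-H1 at 1.11 Å, then H3-H1 at 0.76 Å at the product end of the path.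

B: How far have the bonds come?

A: By bond order is meant the Wiberg bond order in the IAO basis, by charge the IAO charge, at B3LYP-D3(BJ)/def2-SVP. The ring shows a C3-C8 bond order of 1.21 at the transition state, a C7-C1 bond order of 1.18 and a C8-C7 bond order of 1.63. Around the hydrogens, the computed structure has an H3-C3 bond order of 0.48, a C1-H1 bond order of 0.48 and an H3-H1 bond order of 0.40.

B: What charges do the two hydrogens carry?

A: The calculation has H3 with a charge of 0.09 e at the reactant end of the path and H3 with a charge of -0.03 e at the transition state. The other hydrogen shows H1 with a charge of 0.10 e at the reactant end of the path and H1 with a charge of -0.02 e at the transition state.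

B: Do the breaking bonds keep pace?

A: Along the path H3-C3 and C1-H1 change together, and at the transition state, H3-C3 and C1-H1 are about equally far along. Then again, the path runs in one stage.

B: And the overall position on the path?

A: The three forming and breaking bonds have made 45% of their change in bond order on average at the transition state, with a synchronicity of 0.94 at the transition state. The blind forecast that the transition state would be central holds: this is a central transition state.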